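`O=[S@:1]1[CH2:7][CH:4]=[CH:9][C@H:3](c2ccccc2F)[O:5]1`

Let us draw the molecule and read it atom by atom. C3 carries an aryl ring with fluorine ortho to the point of attachment, plus one hydrogen, and it is bonded to O5 on one side and to the alkene carbon C9 on the other. S1 carries an exocyclic oxygen, and its two ring neighbours are O5 and the methylene carbon C7. C7 is joined to C4, and C4 is doubly bonded to C9. The reactant is a six-membered ring. S1 and C3 are both drawn as stereocentres.

Here is the step as drawn: `O=[S@:1]1[CH2:7][CH:4]=[CH:9][C@H:3](c2ccccc2F)[O:5]1>>O=[S:1]=[O:5].Fc1ccccc1/[CH:3]=[CH:9]\[CH:4]=[CH2:7]`

The step drawn here, read from left to right, is a retro-hetero-Diels-Alder loss of sulfur dioxide from a sultine to a diene.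

Reading the two sides against each other, we see that C7-S1 and C3-O5 break. O5-S1 rises to a double bond, and with the exocyclic oxygen on S1 that gives the sulfur dioxide on the right. C7-C4 and C9-C3 each rise to a double bond, and C4-C9 drops to a single bond. The aryl ring stays on C3, so it is at one terminus of the diene, and C7 is the methylene end at the other. The C9-C3 double bond is drawn cis, with the aryl ring and C4 on the same side. Neither S1 nor C3 is a stereocentre on the right.

Now we walk along the path, and we need our conventions on the board. Energies are given in electronic energy at B3LYP-D3(BJ)/def2-SVP in the gas phase, unless something else is named, and a barrier is counted from the minimum at the reactant end of the path. Bond orders are Wiberg bond orders in the IAO basis.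

We look at C7-S1 and C3-O5, the two bonds that break. 1% into the stretch of the path in which the bonds change, the electronic energy at B3LYP-D3(BJ)/def2-SVP in the gas phase stands at 7.9 kcal/mol above the minimum at the reactant end of the path; C7-S1 is 1.90 Å long (bond order 0.79), C3-O5 is 1.47 Å long (0.88).

Where does the transition state lie? The transition state lies at 41% of the stretch of the path in which the bonds change.

How high does it stand? The climb comes out as a barrier of 21.7 kcal/mol in electronic energy above the minimum at the reactant end of the path at B3LYP-D3(BJ)/def2-SVP in the gas phase. Beside it stands a barrier of 26.9 kcal/mol in electronic energy above the minimum at the reactant end of the path at ωB97M-V/def2-TZVP//B3LYP-D3(BJ)/def2-SVP in the gas phase.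

The reacting atoms there form a ring of six atoms, S1, O5, C3, C9, C4 and C7, and its shape is endo.

How far have C7-S1 and C3-O5 gone at that point, taken as a pair? The two breaking bonds have made 53% of their change in bond order at the transition state, on average: by that measure (under 40% early, over 60% late) it is central; where it lies on the way, in per cent of the stretch, is another measure.

As for the path as a whole, the path runs in one stage.

Then we read C7-S1 and C3-O5 again, on the product side of the saddle point. 98% into the stretch of the path in which the bonds change, the electronic energy at B3LYP-D3(BJ)/def2-SVP in the gas phase stands at 10.8 kcal/mol above the minimum at the reactant end of the path; C7-S1 is 2.72 Å long (bond order 0.10), C3-O5 is 2.63 Å long (0.04). At 98% of that stretch the path is not yet at its end: the energy there lies 2.8 kcal/mol above the minimum at the product end of the path. The step has a reaction energy of 8.0 kcal/mol in electronic energy between the minima at the two ends of the path at B3LYP-D3(BJ)/def2-SVP in the gas phase.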